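`COC(=O)[CH:6]=[N+:9]=[N-:7].c1coc([C:3]#[CH:1])n1>>COC(=O)[C@H:6]1[N:9]=[N:7][CH:1]=[C:3]1c1ncco1`

`COC(=O)[CH:6]=[N+:9]=[N-:7].FC(F)[C:3]#[CH:1]>>COC(=O)[C@@H:6]1[N:9]=[N:7][CH:1]=[C:3]1C(F)F`

Read from left to right, both reactions drawn here are of one class: each is a 1,3-dipolar cycloaddition of a diazo compound to an alkyne.

One change between the two drawings: the group on C3 of the alkyne. The oxazol-2-yl member has an oxazole ring there, a five-membered ring holding one oxygen and one nitrogen, joined to C3 through the carbon between those two heteroatoms. The difluoromethyl member has one carbon there, bearing two fluorines and a hydrogen. In both, the group stands directly on an atom that gains a bond. C1, the other alkyne carbon, is the terminal one and carries a hydrogen. The diazo partner is the same in both: methyl diazoacetate, with C6 bearing a hydrogen and the methyl ester, N9 in the middle with the formal plus charge, and N7 at the end with the formal minus charge. Two bonds form in each reaction: C6-C3 and N7-C1. C6-N9 drops to a single bond, and C3-C1 goes from triple to double. Each product is a five-membered ring of C6, N9, N7, C1 and C3, with double bonds at N9-N7 and C3-C1. C6 is now a saturated ring carbon holding its hydrogen and the ester, and C3 still carries the varied group.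

One set of geometries, from the gas phase, serves both media; gaps of 1.0 kcal/mol or less are left uncalled; the kind of energy and the level stay the same throughout: electronic energy, at B3LYP-D3(BJ)/def2-SVP; both members' barriers are counted from the separated molecules.

The oxazol-2-yl member comes to a barrier of 13.4 kcal/mol in the gas phase, the difluoromethyl member to one of 11.6 kcal/mol; the difluoromethyl member's is the lower by 1.8 kcal/mol.

In a conductor-like polarizable continuum model of toluene one finds a barrier of 14.4 kcal/mol for the oxazol-2-yl member and of 12.8 kcal/mol for the difluoromethyl member; the difluoromethyl member's is the lower by 1.6 kcal/mol.

The oxazol-2-yl member's barrier moves by +1.0 kcal/mol from the gas phase to the conductor-like model of toluene, the difluoromethyl member's by +1.2 kcal/mol: the gap (the difluoromethyl member's barrier less the oxazol-2-yl member's) goes from -1.8 kcal/mol to -1.6 kcal/mol and so moves by 0.2 kcal/mol.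

Among 326 counted pairs that 312 reactions of the class form, a single barrier moves by a median of 0.9 kcal/mol, the gap of a pair by a median of 0.3 kcal/mol, signs left aside; eight of ten gaps keep within 0.7 kcal/mol; among the 225 pairs with a called gap in the gas phase the order is the same in the conductor-like model of toluene for 211, the other way round for none and too close to call for 14; this pair is one of those counted.

As for a further pair of this class, carry the gap over from the gas phase to the conductor-like model of toluene unchanged and allow 0.7 kcal/mol, which covers eight cases of ten; a barrier by itself moves by 0.9 kcal/mol in the median, at least twice as far as a gap (0.3 kcal/mol); how true the continuum model is lies outside these numbers.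

For this pair the gap's move is 0.2 kcal/mol: within the 0.7 kcal/mol of eight in ten; and the order stands: the lower barrier is the difluoromethyl member's in the gas phase and in the conductor-like model of toluene.

How often such an estimate holds was counted on some computed cases of the class; for further cases it may hold less often.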